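Take the reaction `c1ccc([C:5]#[N+:9][S-:2])cc1.COC(=O)C[C:7]#[CH:4]>>COC(=O)C[c:7]1[c:5](-c2ccccc2)[n:9][s:2][cH:4]1`: how high is its barrier, and how far does that number differ from one level of theory to another?

Let us start with the bonds. Two bonds have to form, C5-C7 and S2-C4. Nothing leaves either molecule, and every atom on the left reappears on the right. C5-N9 is drawn as a triple bond on the left and as a ring bond on the right, and C7-C4 is drawn the same way. Now look at what sits on those atoms. C5 carries the phenyl group, and N9 links it to S2. N9 bears a formal positive charge and S2 a formal negative charge. C7 carries the methylene group with the ester attached, and C4 is the terminal carbon with its hydrogen. So C5, N9, S2, C4 and C7 close a five-membered ring, and the product has no formal charges.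

The step drawn here, read from left to right, is a 1,3-dipolar cycloaddition of a nitrile sulfide to an alkyne.

Now to the levels. The saddle point and the minima on both sides were optimised at B3LYP-D3(BJ)/def2-SVP, and every other level is a single point on those structures. Two questions are open: how high is the barrier at each level, and what reaction energy goes with it?

We begin at the geometry's own level. Unless the sentence names something else, read every energy as electronic energy at B3LYP-D3(BJ)/def2-SVP in the gas phase and every barrier as measured from the separated molecules. The step has a barrier that comes to 6.1 kcal/mol in electronic energy above the separated molecules at B3LYP-D3(BJ)/def2-SVP in the gas phase. It comes with a reaction energy that comes to -80.9 kcal/mol in electronic energy between the separate, relaxed molecules of the two sides at B3LYP-D3(BJ)/def2-SVP in the gas phase.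

Let us change the basis set next: B3LYP-D3(BJ)/6-31G(d) keeps the functional of the geometry's level. On those geometries the step has a barrier that comes to 5.9 kcal/mol in electronic energy above the separated molecules at B3LYP-D3(BJ)/6-31G(d)//B3LYP-D3(BJ)/def2-SVP in the gas phase. For the whole step, the calculation has a reaction energy that comes to -82.0 kcal/mol in electronic energy between the separate, relaxed molecules of the two sides at B3LYP-D3(BJ)/6-31G(d)//B3LYP-D3(BJ)/def2-SVP in the gas phase. With B3LYP-D3(BJ)/def2-SVP as the reference, B3LYP-D3(BJ)/6-31G(d)//B3LYP-D3(BJ)/def2-SVP moves the barrier, counted from the separated molecules, by no more than 0.2 kcal/mol, in electronic energy in the gas phase: the two values count as about the same.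

Then come three levels with other functionals, beginning with M06-2X/def2-TZVP. The same structures carry a barrier that comes to 12.5 kcal/mol in electronic energy above the separated molecules at M06-2X/def2-TZVP//B3LYP-D3(BJ)/def2-SVP in the gas phase. The step comes with a reaction energy that comes to -79.8 kcal/mol in electronic energy between the separate, relaxed molecules of the two sides at M06-2X/def2-TZVP//B3LYP-D3(BJ)/def2-SVP in the gas phase. With B3LYP-D3(BJ)/def2-SVP as the reference, M06-2X/def2-TZVP//B3LYP-D3(BJ)/def2-SVP gives a barrier, counted from the separated molecules, that is 6.4 kcal/mol higher, in electronic energy in the gas phase.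

Now take ωB97M-V/def2-TZVP. Here the step has a barrier that comes to 10.3 kcal/mol in electronic energy above the separated molecules at ωB97M-V/def2-TZVP//B3LYP-D3(BJ)/def2-SVP in the gas phase. Its counterpart for the whole step is a reaction energy that comes to -87.0 kcal/mol in electronic energy between the separate, relaxed molecules of the two sides at ωB97M-V/def2-TZVP//B3LYP-D3(BJ)/def2-SVP in the gas phase. With B3LYP-D3(BJ)/def2-SVP as the reference, ωB97M-V/def2-TZVP//B3LYP-D3(BJ)/def2-SVP gives a barrier, counted from the separated molecules, that is 4.2 kcal/mol higher, in electronic energy in the gas phase.

The remaining level is ωB97X-D/6-311+G(d,p). On the same geometries the step shows a barrier that comes to 11.6 kcal/mol in electronic energy above the separated molecules at ωB97X-D/6-311+G(d,p)//B3LYP-D3(BJ)/def2-SVP in the gas phase. The whole step carries a reaction energy that comes to -83.0 kcal/mol in electronic energy between the separate, relaxed molecules of the two sides at ωB97X-D/6-311+G(d,p)//B3LYP-D3(BJ)/def2-SVP in the gas phase. With B3LYP-D3(BJ)/def2-SVP as the reference, ωB97X-D/6-311+G(d,p)//B3LYP-D3(BJ)/def2-SVP gives a barrier, counted from the separated molecules, that is 5.5 kcal/mol higher, in electronic energy in the gas phase.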